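`CN(C)C(=O)[C:8]1=[CH:3][C@@H:1](C)[S:9](=O)(=O)[CH2:7]1`

What becomes of this sulfur ring in the step below, and how high is the climb?

Good question, and the drawing answers part of it, so let us read that before anything else. The ring holds five atoms: S9, C1, C3, C8 and C7. S9 carries two oxygens and has C1 and C7 as its ring neighbours. C1 bears a methyl group and one hydrogen, so it is a secondary carbon, while C7 is a plain methylene. C3 carries one hydrogen and stands in a double bond to C8. C8 bears the dimethylamide group and sits next to C7. The methyl group is therefore on an atom bonded to sulfur, and the dimethylamide group is one atom further out.

Here is the whole step as drawn: `CN(C)C(=O)[C:8]1=[CH:3][C@@H:1](C)[S:9](=O)(=O)[CH2:7]1>>CN(C)C(=O)[C:8](/[CH:3]=[CH:1]/C)=[CH2:7].O=[S:9]=O`. Compare the two sides atom by atom. C1-S9 breaks and C7-S9 breaks. S9 leaves with both its oxygens as `O=S=O`. The four ring carbons stay joined and come out as the diene `[CH2:7]=[C:8](/[CH:3]=[CH:1]/C)C(=O)N(C)C`. C1-C3 rises to a double bond, C8-C7 rises to a double bond, and C3-C8 drops to a single bond.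

The step drawn here, read from left to right, is a cheletropic loss of sulfur dioxide from a 3-sulfolene to a diene.

What would someone with only these structures in hand expect? The forecaster reasoned that the two carbon-sulfur bonds would go in a single event. It expected one saddle point and no intermediate on the path. It argued that the methyl group would make C1-S9 the weaker bond of the two. It thought that the methyl group would stabilise the developing allylic character at C1 better than anything at C7 could. It concluded that C1-S9 would change before C7-S9. The forecaster expected the methyl group and the amide to trim the barrier of the unsubstituted parent ring. The forecaster pictured both carbon-sulfur bonds as stretched and still unbroken at the saddle point. That would put the transition state near the middle of the path.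

Now for the calculation, and for the walk along the path. Unless something else is named, an energy here is an electronic energy at B3LYP-D3(BJ)/def2-SVP in the gas phase, and a barrier is counted from the minimum at the reactant end of the path. Bond orders are Wiberg bond orders in the IAO basis. The two carbon-sulfur bonds are the things to watch, in length and in bond order. Our first stop lies on the climb.

2% into the stretch of the path in which the bonds change, the electronic energy at B3LYP-D3(BJ)/def2-SVP in the gas phase stands at 4.9 kcal/mol above the minimum at the reactant end of the path; C1-S9 is 1.93 Å long (bond order 0.67), C7-S9 is 1.86 Å long (0.72).

The next stop is the summit. Where does the transition state lie? The transition state lies at 51% of the stretch of the path in which the bonds change. On that placing, the blind forecast that the transition state would be central holds: judged by how far the bond changes have come, the transition state is central. What do the two bonds look like at the summit? 51% into the stretch of the path in which the bonds change, the electronic energy at B3LYP-D3(BJ)/def2-SVP in the gas phase stands at 18.1 kcal/mol above the minimum at the reactant end of the path; C1-S9 is 2.44 Å long (bond order 0.28), C7-S9 is 2.20 Å long (0.41).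

The climb to this summit comes out as an 18.1 kcal/mol barrier in electronic energy above the minimum at the reactant end of the path at B3LYP-D3(BJ)/def2-SVP in the gas phase. Beside it stands a 32.4 kcal/mol barrier in electronic energy above the minimum at the reactant end of the path at ωB97M-V/def2-TZVP//B3LYP-D3(BJ)/def2-SVP in the gas phase. On the height, the blind forecast of 32.0 kcal/mol for the barrier in electronic energy above the minimum at the reactant end of the path at B3LYP-D3(BJ)/def2-SVP in the gas phase lies 13.9 kcal/mol over the calculated value.

How do the two carbon-sulfur bonds compare in their timing? C1-S9 is half changed at 43% of the stretch of the path in which the bonds change. C7-S9 is half changed at 53% of that stretch. Concerning the sequence, the blind forecast that C1-S9 would change before C7-S9 along the path has the numbers leaning in its favour: they put C1-S9 ahead, though not by enough on every measure for a firm call.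

One more thing to ask is how many stages the path has. The forecast that the path would run in one stage holds: the path runs in one stage.

Our last stop lies beyond the summit, and we read the same two bonds once again.

97% into the stretch of the path in which the bonds change, the electronic energy at B3LYP-D3(BJ)/def2-SVP in the gas phase stands at 8.5 kcal/mol above the minimum at the reactant end of the path; C1-S9 is 2.87 Å long (bond order 0.05), C7-S9 is 2.79 Å long (0.08). The point at 97% of that stretch is not the path's end: its energy stands 4.8 kcal/mol above the minimum at the product end of the path. The calculation finds a 3.7 kcal/mol reaction energy in electronic energy between the minima at the two ends of the path at B3LYP-D3(BJ)/def2-SVP in the gas phase. On the same geometries the more reliable ωB97M-V/def2-TZVP gives this step a reaction energy of +16.2 kcal/mol.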